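Study notes on one ring fragmentation, for later me.

What the drawing shows: `O=[c:1]1[o:2][c:7](-c2ccc(Cl)cc2)[n:8][s:6]1>>O=[C:1]=[O:2].Clc1ccc([C:7]#[N+:8][S-:6])cc1`. C7 carries the chlorophenyl ring and is bonded to O2 and N8. C1 carries the exocyclic carbonyl oxygen and is bonded to O2 and S6. The reactant ring has five members. As drawn, from left to right, this step is a loss of carbon dioxide from a 1,3,4-oxathiazol-2-one to a nitrile sulfide. Two bonds break, C7-O2 and S6-C1. C1-O2 rises to a double bond in carbon dioxide. C7-N8 is drawn as a triple bond on the product side, with the formal negative charge on S6 and the formal positive charge on N8.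

What would one expect from the structures alone? The forecaster judged the barrier from the heating that such ring fragmentations should need. The forecaster reasoned that forming carbon dioxide would strongly favour fragmentation. The nitrile sulfide was expected to be a high-energy dipole with a fragile sulfur-nitrogen bond. The forecaster concluded that the gain from carbon dioxide would be nearly balanced by the cost of that dipole and the lost ring conjugation. The step should then end uphill in electronic energy.

Now the height of the saddle point. For the energies, energies are given in electronic energy at ωB97M-V/def2-TZVP//B3LYP-D3(BJ)/def2-SVP in the gas phase, unless something else is named, and a barrier is counted from the reactant at its lowest located minimum. The calculation finds a barrier in electronic energy above the reactant at its lowest located minimum at ωB97M-V/def2-TZVP//B3LYP-D3(BJ)/def2-SVP in the gas phase that comes to 42.0 kcal/mol. The blind forecast of 33.0 kcal/mol for the barrier in electronic energy above the reactant at its lowest located minimum at ωB97M-V/def2-TZVP//B3LYP-D3(BJ)/def2-SVP in the gas phase lies 9.0 kcal/mol under the calculated value.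

One saddle point can be quoted in several kinds of energy, so I go through them in turn. Zero-point energy brings a barrier in electronic energy with zero-point energy above the reactant at its lowest located minimum at ωB97M-V/def2-TZVP//B3LYP-D3(BJ)/def2-SVP in the gas phase that comes to 40.0 kcal/mol. Enthalpy comes in as a barrier in enthalpy above the reactant at its lowest located minimum at ωB97M-V/def2-TZVP//B3LYP-D3(BJ)/def2-SVP in the gas phase that comes to 40.5 kcal/mol. Free energy gives a barrier in free energy (harmonic, 1 atm) above the reactant at its lowest located minimum at ωB97M-V/def2-TZVP//B3LYP-D3(BJ)/def2-SVP in the gas phase that comes to 38.7 kcal/mol. For comparison on the geometry's own footing, going from electronic energy to free energy (harmonic, 1 atm) at B3LYP-D3(BJ)/def2-SVP in the gas phase lowers the barrier, counted from the reactant at its lowest located minimum, by 3.3 kcal/mol. The Grimme treatment of the low modes yields a barrier in free energy (low modes after Grimme, 1 atm) above the reactant at its lowest located minimum at ωB97M-V/def2-TZVP//B3LYP-D3(BJ)/def2-SVP in the gas phase that comes to 39.1 kcal/mol.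

A standard state says at which fixed concentration of dissolved species, or at which fixed pressure, a free energy is counted. On the molar scale, the harmonic treatment yields a barrier in free energy (harmonic, 1 M) above the reactant at its lowest located minimum at ωB97M-V/def2-TZVP//B3LYP-D3(BJ)/def2-SVP in the gas phase that comes to 38.7 kcal/mol. The Grimme treatment there yields a barrier in free energy (low modes after Grimme, 1 M) above the reactant at its lowest located minimum at ωB97M-V/def2-TZVP//B3LYP-D3(BJ)/def2-SVP in the gas phase that comes to 39.1 kcal/mol.

Next, the same geometries under other functionals and basis sets. Keeping the structures of the saddle point and of the minima on both sides as B3LYP-D3(BJ)/def2-SVP gave them, the barrier in electronic energy above the reactant at its lowest located minimum in the gas phase is 34.2 kcal/mol at B3LYP-D3(BJ)/def2-SVP, 33.7 kcal/mol at B3LYP-D3(BJ)/def2-TZVP, 40.9 kcal/mol at M06-2X/def2-TZVP, 38.7 kcal/mol at ωB97X-D/6-311+G(d,p) and 42.0 kcal/mol at ωB97M-V/def2-TZVP. Start with the basis set alone: set against B3LYP-D3(BJ)/def2-SVP, B3LYP-D3(BJ)/def2-TZVP//B3LYP-D3(BJ)/def2-SVP moves the barrier, counted from the reactant at its lowest located minimum, by 0.5 kcal/mol, which counts as about the same, both in electronic energy in the gas phase. One further functional comes next: set against B3LYP-D3(BJ)/def2-SVP, ωB97X-D/6-311+G(d,p)//B3LYP-D3(BJ)/def2-SVP raises the barrier, counted from the reactant at its lowest located minimum, by 4.5 kcal/mol, both in electronic energy in the gas phase. Then the last pairing: set against B3LYP-D3(BJ)/def2-SVP, M06-2X/def2-TZVP//B3LYP-D3(BJ)/def2-SVP raises the barrier, counted from the reactant at its lowest located minimum, by 6.7 kcal/mol, both in electronic energy in the gas phase.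

Last, where the step leads. The path ends with a reaction energy of 17.8 kcal/mol in electronic energy between the minima at the two ends of the path at ωB97M-V/def2-TZVP//B3LYP-D3(BJ)/def2-SVP in the gas phase. The two minima also show a reaction energy of 8.7 kcal/mol in electronic energy between the minima at the two ends of the path at B3LYP-D3(BJ)/def2-SVP in the gas phase. The separated molecules show a reaction energy of 22.3 kcal/mol in electronic energy between the separate, relaxed molecules of the two sides at ωB97M-V/def2-TZVP//B3LYP-D3(BJ)/def2-SVP in the gas phase. The blind forecast of 8.0 kcal/mol for the reaction energy in electronic energy between the separate, relaxed molecules of the two sides at ωB97M-V/def2-TZVP//B3LYP-D3(BJ)/def2-SVP in the gas phase lies 14.3 kcal/mol under the calculated value.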